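Start with what sits on the reacting atoms. The diazo compound `CC(=O)[C:3](C)=[N+:8]=[N-:7]` has a methyl group and an acetyl group on C3, with N8 bonded to C3 and N7 as the terminal nitrogen. The alkyne `FC[C:5]#[CH:2]` has a fluoromethyl group on C5 and a hydrogen on C2. C3 and N7 are the two atoms that have to bond to the alkyne, and there are two ways to join the ends. In the reaction `CC(=O)[C:3](C)=[N+:8]=[N-:7].FC[C:5]#[CH:2]>>CC(=O)[C@@:3]1(C)[N:8]=[N:7][CH:2]=[C:5]1CF`, C3-C5 and N7-C2 form, giving `CC(=O)[C@@]1(C)N=NC=C1CF`. In the reaction `CC(=O)[C:3](C)=[N+:8]=[N-:7].FC[C:5]#[CH:2]>>CC(=O)[C@:3]1(C)[N:8]=[N:7][C:5](CF)=[CH:2]1`, C3-C2 and N7-C5 form, giving `CC(=O)[C@@:3]1(C)[CH:2]=[C:5](CF)[N:7]=[N:8]1`. Each product is a five-membered ring with C3 as a quaternary carbon, and the fluoromethyl group stands on C5 in both. The two products differ in what C5 is bonded to: C3 in one, N7 in the other.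

The forecaster reasoned that C3 would stay the nucleophilic end of the dipole despite the acetyl group, with the larger coefficient in the occupied frontier orbital. The forecaster thought that the fluoromethyl group would polarise the triple bond and leave C2 with the larger coefficient in the empty frontier orbital. The forecaster expected that C3 would pair with C2 and N7 with C5 on these electronic grounds. The forecaster argued that the fluoromethyl group would sit with less penalty beside the bare nitrogen N7 than beside the quaternary C3. The forecaster expected that the substituted carbon at nitrogen path would have the lower barrier. The forecaster judged that the gap would come from an electronic preference damped by the acetyl group, plus an increment from the substituents around C3.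

What follows is electronic energy at ωB97M-V/def2-TZVP on geometries from B3LYP-D3(BJ)/def2-SVP in the gas phase, with each barrier counted from the separated molecules, wherever nothing else is named. Turning to the barriers themselves, the blind forecast that the substituted carbon at nitrogen path would have the lower barrier holds: the barrier in electronic energy above the separated molecules at ωB97M-V/def2-TZVP//B3LYP-D3(BJ)/def2-SVP in the gas phase on the substituted carbon at carbon path, 15.3 kcal/mol, is higher than that on the substituted carbon at nitrogen path, 13.7 kcal/mol. As for the size of the split, the blind forecast of 2.5 kcal/mol for the gap by which the substituted carbon at nitrogen path would lie below the other, both barriers taken in electronic energy above the separated molecules at ωB97M-V/def2-TZVP//B3LYP-D3(BJ)/def2-SVP in the gas phase, came out 0.9 kcal/mol too large, which counts as a hit.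

The barrier in electronic energy above the separated molecules at ωB97M-V/def2-TZVP//B3LYP-D3(BJ)/def2-SVP in the gas phase of the substituted carbon at nitrogen path lies 1.6 kcal/mol below that of the substituted carbon at carbon path, and the substituted carbon at nitrogen path is favoured over the substituted carbon at carbon path, of the paths computed.

What do the two saddle points look like? In each one the reacting atoms form a ring of five atoms, and the carbonyl group on C3 is s-trans. One optimised structure has 2.31 Å for C3-C5 and 2.16 Å for N7-C2 at the transition state of the substituted carbon at carbon path. The other has 2.18 Å for C3-C2 and 2.30 Å for N7-C5 at the transition state of the substituted carbon at nitrogen path.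

How far have these bonds come? The bond orders are of Wiberg's kind, in the IAO basis, at B3LYP-D3(BJ)/def2-SVP. The mean share of their change in bond order that the two forming bonds have made at the transition state of the substituted carbon at carbon path, 28%, and that at the transition state of the substituted carbon at nitrogen path, 27%, are about the same, and the transition state is early in both paths.

The next question is the balance within each pair of forming bonds. Here the synchronicity at the transition state of the substituted carbon at carbon path, 0.97, is larger than that at the transition state of the substituted carbon at nitrogen path, 0.85. At the transition state of the substituted carbon at carbon path, N7-C2 and C3-C5 are about equally far along.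

Once the ring is closed, the reaction energy in electronic energy between the separate, relaxed molecules of the two sides at ωB97M-V/def2-TZVP//B3LYP-D3(BJ)/def2-SVP in the gas phase on the substituted carbon at carbon path, -52.0 kcal/mol, and that on the substituted carbon at nitrogen path, -51.7 kcal/mol, are about the same. For a second reading of the two barriers, the barrier in electronic energy above the separated molecules at B3LYP-D3(BJ)/def2-SVP in the gas phase on the substituted carbon at carbon path, 11.5 kcal/mol, and that on the substituted carbon at nitrogen path, 10.6 kcal/mol, are about the same.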